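`C[C:5]1=[C:9](C2OCCO2)[CH2:7][S:1](=O)(=O)[CH2:4]1>>C[C:5]([C:9](C1OCCO1)=[CH2:7])=[CH2:4].O=[S:1]=O`

`C[C:5]1=[C:9](F)[CH2:7][S:1](=O)(=O)[CH2:4]1>>C[C:5]([C:9](F)=[CH2:7])=[CH2:4].O=[S:1]=O`

Read from left to right, both reactions drawn here are of one class: each is a cheletropic loss of sulfur dioxide from a 3-sulfolene to a diene.

One group separates the two structures, and it stands on C9: the 1,3-dioxolan-2-yl member carries an acetal ring there, joined through the carbon between its two oxygens, and the fluoro member carries a single fluorine atom. That acetal ring is five-membered and takes no part in the bond changes as drawn. Everything else is common to both members. Each starting material is a five-membered ring of four carbons and one sulfur, and the sulfur bears two oxygens. Around the ring run S1, C4, C5, C9 and C7, with a double bond between C5 and C9 and a methyl group on C5. In both members C7-S1 breaks and C4-S1 breaks, and no new bond forms between separate atoms. In the same step C7-C9 rises to a double bond, C5-C4 rises to a double bond, and C9-C5 drops to a single bond. C9 keeps its bond to the changed group and stands next to C7, an atom whose bond to sulfur breaks; it is two bonds from S1. The products of each member are sulfur dioxide and an open-chain diene, with methylene ends at C4 and C7.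

Electronic energy and the level B3LYP-D3(BJ)/def2-SVP hold for every barrier here; no structure is optimised anew in the solvent model: the geometries are the gas-phase ones; the two barriers have one kind of zero: the reactant at its lowest located minimum; two barriers that lie 1.0 kcal/mol or less apart count as too close to call.

In the gas phase the barrier is 19.2 kcal/mol for the 1,3-dioxolan-2-yl member and 20.0 kcal/mol for the fluoro member: the two lie 0.8 kcal/mol apart, too close to call.

In a conductor-like polarizable continuum model of acetonitrile one finds a barrier of 22.6 kcal/mol for the 1,3-dioxolan-2-yl member and of 20.9 kcal/mol for the fluoro member, a gap of 1.7 kcal/mol with the fluoro member as the lower.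

Between the gas phase and the conductor-like model of acetonitrile the two barriers move by +3.4 kcal/mol (the 1,3-dioxolan-2-yl member) and +0.9 kcal/mol (the fluoro member); the fluoro member's barrier less the 1,3-dioxolan-2-yl member's makes a gap of +0.8 kcal/mol before the change and of -1.7 kcal/mol after, a move of 2.5 kcal/mol.

With 397 pairs of 293 reactions of this class counted, a single barrier moves by a median of 0.9 kcal/mol, the gap of a pair by a median of 0.7 kcal/mol, signs left aside; eight of ten gaps keep within 1.5 kcal/mol; the order that is called in the gas phase, in 225 pairs, stands in the conductor-like model of acetonitrile in 173, is turned round in 1 and is too close to call in 51; this pair is one of those counted.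

When a further pair of the class is taken up, the gap in the conductor-like model of acetonitrile is usually found within 1.5 kcal/mol of the gap in the gas phase; against a gap's 0.7 kcal/mol, a barrier's own median move is 0.9 kcal/mol: more, but not twice as much; how true the continuum model is lies outside these numbers.

This pair's gap moves by 2.5 kcal/mol, beyond the 1.5 kcal/mol that eight of ten keep; and an order that cannot be called in the gas phase is called in the conductor-like model of acetonitrile: the lower barrier is the fluoro member's.

How often such an estimate holds was counted on some computed cases of the class; for further cases it may hold less often.

B3LYP-D3(BJ)/def2-SVP puts the gas-phase barriers too low: on the same geometries ωB97M-V/def2-TZVP gives 35.4 kcal/mol for the 1,3-dioxolan-2-yl member and 33.9 kcal/mol for the fluoro member. By those values the fluoro member has the lower barrier.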